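`C/[C:8](C(N)=O)=[C:5](/[OH:1])[CH2:7]C`

A hydroxyl group, with oxygen O1, and an ethyl group, attached through its methylene carbon C7, sit on C5 of the enol `C[CH2:7]/[C:5]([OH:1])=[C:8](\C)C(N)=O`; C5 is doubly bonded to C8, which carries a methyl group and a primary carboxamide group. The reaction as drawn is `C/[C:8](C(N)=O)=[C:5](/[OH:1])[CH2:7]C>>[H]/[O+:1]=[C-:5]\[C:8](C)(C(N)=O)[CH2:7]C`. The bonds that change in this step: a carbon-carbon bond forms, a carbon-carbon bond breaks, a carbon-oxygen single bond becomes a double bond and a carbon-carbon double bond becomes a single bond; the members of its class, steps that start from one molecule, drawn from a public data set and recomputed here, share this pattern. The class takes in which changing bonds share an atom and leaves out all else in a structure; in size the members go up to 10 non-hydrogen atoms. The reactant is a single neutral open-chain molecule, and neither C5 nor C8 bears a hydrogen atom. In this step the ethyl group moves from C5 to the neighbouring C8: C7-C8 forms and C7-C5 breaks. C5-O1 rises to a double bond, and C5-C8 drops to a single bond. The ring of the reacting atoms at the saddle point has three members, C5, C7 and C8, with O1 outside it. New in the product is a quaternary centre at C8, which bears the methyl group, the carboxamide group, the ethyl group and C5. C5 now bears only O1 and C8 and carries a formal negative charge, while O1, doubly bonded to C5 and bearing its hydrogen, carries a formal positive charge. Barriers from the minimum at the reactant end of the path, in electronic energy, in the gas phase, on geometries optimised at B3LYP-D3(BJ)/def2-SVP. Between M06-2X/def2-TZVP and ωB97M-V/def2-TZVP this step's barrier moves by -0.8 kcal/mol: from 91.5 kcal/mol to 90.7 kcal/mol. The 73 steps of its class computed alike show -1.0 kcal/mol in the median for that change, eight of ten between -1.7 kcal/mol and 0.0 kcal/mol: this step lies inside that span. For a next step of this class computed alike: add the class's median to the barrier at M06-2X/def2-TZVP and allow for 1.0 kcal/mol: in eight of ten or more of these steps the sum lay that near the barrier at ωB97M-V/def2-TZVP. Left as it stands, this step's 91.5 kcal/mol at M06-2X/def2-TZVP lies 0.8 kcal/mol from its barrier at ωB97M-V/def2-TZVP; adding the median gives 90.5 kcal/mol and leaves 0.2 kcal/mol: within the allowance. This step belongs to the 73 steps counted.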